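Which bonds change in the step `COc1cccc([C:9]2=[C:2](C)[CH2:3][S@@:4](=O)[O:8][CH2:6]2)c1>>COc1cccc([C:9]([C:2](C)=[CH2:3])=[CH2:6])c1.O=[S:4]=[O:8]`, and what stands at its reacting atoms?

A methyl group sits on C2 and a meta-methoxyphenyl group on C9, and these two carbons, joined by a double bond in the reactant `COc1cccc([C:9]2=[C:2](C)[CH2:3][S@@:4](=O)[O:8][CH2:6]2)c1`, stand next to the methylene carbons C3 and C6. The step drawn here, read from left to right, is a retro-hetero-Diels-Alder loss of sulfur dioxide from a sultine to a diene.

The sultine is a six-membered ring running C9, C2, C3, S4, O8, C6 and back to C9. Its sulfur, S4, is bonded to C3 and to the ring oxygen O8, and it carries a second oxygen by a double bond. S4 is a stereocentre as drawn. O8 has C6 as its other partner.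

Two separate molecules stand on the product side. One is the diene `[CH2:3]=[C:2](C)[C:9](=[CH2:6])c1cccc(OC)c1`, a chain of four carbons with methylene ends at C3 and C6, the methyl group on C2 and the aryl group on C9. The other is sulfur dioxide `O=[S:4]=[O:8]`, in which S4 holds O8 and the oxygen it carried in the sultine, each by a double bond, and the stereocentre is gone.

Two single bonds break: C3-S4 and C6-O8. The drawing has no bond between atoms that were apart in the reactant. The new double bonds lie over pairs already joined: C3-C2 rises to a double bond, C9-C6 rises to a double bond, and O8-S4 rises to a double bond. C2-C9 drops to a single bond.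

The two levels differ in how the energy is computed, not in the structures: the geometries are those of B3LYP-D3(BJ)/def2-SVP; the energies are electronic, in the gas phase; by reaction energy is meant the difference between the separate, relaxed molecules of the two sides. This step's reaction energy is 12.7 kcal/mol at M06-2X/def2-TZVP and 10.8 kcal/mol at ωB97M-V/def2-TZVP; the shift is -1.9 kcal/mol. Over 326 counted steps of this class, the shift has a median of -2.0 kcal/mol, eight of ten from -2.5 kcal/mol to -1.1 kcal/mol; among those counted, this step lies inside that span. With a further step of this class in hand, take 2.0 kcal/mol off its reaction energy at M06-2X/def2-TZVP to estimate the one at ωB97M-V/def2-TZVP, allowing 0.9 kcal/mol, as far as that span reaches from the median; it is the shift's spread that the margin measures: how near either level comes to the true value is another matter. Worked on this step, 12.7 kcal/mol less 2.0 kcal/mol makes 10.7 kcal/mol; at ωB97M-V/def2-TZVP the calculation gives 10.8 kcal/mol; the difference, 0.1 kcal/mol, is inside the margin.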